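A: Start with `O[NH:2]N[CH:9]=[CH2:7]`. N2 bears a hydroxyl group and the hydrogen H2. Next to N2 sits a second nitrogen with its own hydrogen, and that nitrogen is bonded to C9 of a vinyl group, whose methylene end is C7.

B: And the product?

A: `O[N-:2]/[NH+]=[CH:9]\[CH3:7]`. The former H2 now sits on C7, which has become a methyl carbon. N2 is drawn with a negative formal charge, the middle nitrogen with a positive one and a double bond to C9.

B: So the bookkeeping is short.

A: Yes. N2-H2 breaks, C7-H2 forms, and C9-C7 drops to a single bond.

B: What would one expect from the drawings alone?

A: A forecaster who saw only the structures reasoned that the hydrogen would have to travel in a cyclic arrangement poorly suited to a straight transfer. It reasoned that a carbon taking up the hydrogen through its pi electrons should make the barrier high. The forecaster thought that the charge-separated product would pull the transition state toward the product side, so it expected a late one. It expected the bond to nitrogen to give way before the bond to carbon is made. The forecaster pictured a single stage, and it expected no intermediate on the way.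

B: Then let us walk along the path. Conventions, please.

A: For the energies, what follows is electronic energy at B3LYP-D3(BJ)/def2-SVP in the gas phase wherever nothing else is named, with each barrier counted from the minimum at the reactant end of the path. For the bonds, the bond orders are of Wiberg's kind, in the IAO basis.

B: Where does H2 stand near the reactant end of the stretch?

A: Look at its two distances, to C7 and to N2: at 4% of the stretch of the path in which the bonds change the electronic energy at B3LYP-D3(BJ)/def2-SVP in the gas phase is 11.8 kcal/mol above the minimum at the reactant end of the path, with C7-H2 at 2.01 Å (bond order 0.06), N2-H2 at 1.04 Å (0.84).

B: Next I would look at the top. How high is it?

A: The path's summit corresponds to a barrier of 41.5 kcal/mol in electronic energy above the minimum at the reactant end of the path at B3LYP-D3(BJ)/def2-SVP in the gas phase. A single-point energy on the same geometries yields a barrier of 43.5 kcal/mol in electronic energy above the minimum at the reactant end of the path at ωB97M-V/def2-TZVP//B3LYP-D3(BJ)/def2-SVP in the gas phase.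

B: And the height against the forecast?

A: The blind forecast of 39.0 kcal/mol for the barrier in electronic energy above the minimum at the reactant end of the path at B3LYP-D3(BJ)/def2-SVP in the gas phase lies 2.5 kcal/mol under the calculated value.

B: Where along the stretch is that summit?

A: In the calculation, the transition state lies at 53% of the stretch of the path in which the bonds change. Regarding its position, the blind forecast that the transition state would be late does not hold: judged by how far the bond changes have come, the transition state is central.

B: Which of the two bonds to H2 is further along there?

A: The bond orders settle that: at the transition state, N2-H2 and C7-H2 are about equally far along. The midpoints can be located as well: N2-H2 reaches half of its change at 48% of the stretch of the path in which the bonds change, and C7-H2 reaches half of its change at 49% of that stretch.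

B: That bears on the sequence.

A: On the sequence: the blind forecast that N2-H2 would change before C7-H2 along the path does not hold: along the path N2-H2 and C7-H2 change together.

B: Any pause between the two changes?

A: As to the shape of the path, the forecast that the path would run in one stage holds: along the path the bonds change in one stage.

B: Finish at the product end. Where is H2 there, and what is the energy?

A: Watch the same two distances once more: at 92% of the stretch of the path in which the bonds change the electronic energy at B3LYP-D3(BJ)/def2-SVP in the gas phase is 29.6 kcal/mol above the minimum at the reactant end of the path, with C7-H2 at 1.12 Å (bond order 0.88), N2-H2 at 2.08 Å (0.07).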